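Start with what sits on the reacting atoms in the drawing: `C[N:2]=[N+:3]=[N-:4].c1cc([C:1]#[CH:5])ccn1>>C[n:2]1[n:3][n:4][c:1](-c2ccncc2)[cH:5]1`. On the left, N2 carries the methyl group and is joined to N3, the central nitrogen with the formal plus charge. N4 stands at the end of the chain, bears the formal minus charge and carries no group. On the right, C1 and C5 share the triple bond. C1 carries the pyridine ring, and C5 carries a single hydrogen.

As drawn, from left to right, this step is a 1,3-dipolar cycloaddition of an azide to an alkyne.

What has to change? Two bonds form, N2-C5 and N4-C1, and the atoms N2, N3, N4, C1 and C5 close into a ring of five. The product ring has the methyl group on N2 and the pyridine ring on C1, and C5 keeps its hydrogen.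

What would you expect from these structures alone? The forecaster reasoned that the azide would have to bend before the two ends could reach bonding distance. It reasoned that the alkyne would have to distort from linearity as well. The forecaster judged that this distortion cost would keep the step slow. It thought the pyridine ring should lower the alkyne's pi orbitals and ease the barrier somewhat. And the reaction energy? The forecaster argued that two pi bonds would be traded for two sigma bonds. It expected a triazole ring to form with the pyridine ring conjugated to it. The reaction energy should then be negative.

How high is the climb in the calculation? One convention first: unless something else is named, an energy here is an electronic energy at ωB97M-V/def2-TZVP on geometries from B3LYP-D3(BJ)/def2-SVP in the gas phase and a barrier is counted from the separated molecules. The saddle point of this ring closure comes out with a 19.5 kcal/mol barrier in electronic energy above the separated molecules at ωB97M-V/def2-TZVP//B3LYP-D3(BJ)/def2-SVP in the gas phase. The blind forecast of 24.0 kcal/mol for the barrier in electronic energy above the separated molecules at ωB97M-V/def2-TZVP//B3LYP-D3(BJ)/def2-SVP in the gas phase was 4.5 kcal/mol too high.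

Now keep the same saddle point and change the kind of energy. Begin with zero-point energy, which gives a 20.2 kcal/mol barrier in electronic energy with zero-point energy above the separated molecules at ωB97M-V/def2-TZVP//B3LYP-D3(BJ)/def2-SVP in the gas phase. Enthalpy comes next, with a 19.8 kcal/mol barrier in enthalpy above the separated molecules at ωB97M-V/def2-TZVP//B3LYP-D3(BJ)/def2-SVP in the gas phase.

What about free energy? That quantity is the gap between the saddle point and the starting molecules once their thermal motion is counted, and it sets the rate of a step. Here the calculation arrives at a 31.3 kcal/mol barrier in free energy (harmonic, 1 atm) above the separated molecules at ωB97M-V/def2-TZVP//B3LYP-D3(BJ)/def2-SVP in the gas phase. Going from electronic energy to free energy (harmonic, 1 atm) at B3LYP-D3(BJ)/def2-SVP in the gas phase raises the barrier, counted from the separated molecules, by 11.8 kcal/mol. Treat the low modes differently and you have a 32.3 kcal/mol barrier in free energy (low modes after Grimme, 1 atm) above the separated molecules at ωB97M-V/def2-TZVP//B3LYP-D3(BJ)/def2-SVP in the gas phase. Switch the standard state and you have a 29.4 kcal/mol barrier in free energy (harmonic, 1 M) above the separated molecules at ωB97M-V/def2-TZVP//B3LYP-D3(BJ)/def2-SVP in the gas phase. With both changes in place, you are looking at a 30.4 kcal/mol barrier in free energy (low modes after Grimme, 1 M) above the separated molecules at ωB97M-V/def2-TZVP//B3LYP-D3(BJ)/def2-SVP in the gas phase.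

Where does the step lead? The path ends with a -73.5 kcal/mol reaction energy in electronic energy between the minima at the two ends of the path at ωB97M-V/def2-TZVP//B3LYP-D3(BJ)/def2-SVP in the gas phase. Beside it stands a -71.8 kcal/mol reaction energy in electronic energy between the minima at the two ends of the path at B3LYP-D3(BJ)/def2-SVP in the gas phase. You can also quote a -77.0 kcal/mol reaction energy in electronic energy between the separate, relaxed molecules of the two sides at ωB97M-V/def2-TZVP//B3LYP-D3(BJ)/def2-SVP in the gas phase. The blind forecast of -61.0 kcal/mol for the reaction energy in electronic energy between the separate, relaxed molecules of the two sides at ωB97M-V/def2-TZVP//B3LYP-D3(BJ)/def2-SVP in the gas phase was 16.0 kcal/mol too high.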